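The bonds to be made and broken can be read from the reaction as drawn, `c1coc(/[CH:5]=[CH:4]/[CH:7]=[CH2:9])c1.O=C1C=C(Br)C(=O)[CH:3]=[CH:8]1>>O=C1C=C(Br)C(=O)[C@@H:3]2[CH2:9][CH:7]=[CH:4][C@@H:5](c3ccco3)[C@H:8]12`. Two bonds form, C9-C3 and C5-C8, and no bond breaks entirely. C9-C7, C4-C5 and C3-C8 each drop to a single bond, and C7-C4 rises to a double bond. C5 keeps its furan ring, and the ring that holds C3 and C8 keeps its bromine and both carbonyl groups. The new ring of the drawn product runs through C3, C9, C7, C4, C5 and C8, six atoms in all. The step drawn here, read from left to right, is a Diels-Alder reaction.

At the saddle point the reacting atoms form a ring of six atoms, and the shape is exo. This saddle point and the minima on both sides were optimised at B3LYP-D3(BJ)/def2-SVP, and every other level in this discussion is a single point on those structures. How high does the saddle point stand at the level of its own optimisation? What barrier does each single point give, and what reaction energy? How far from the reference does each barrier lie, and on which side?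

The setting, unless another is named: electronic energy, B3LYP-D3(BJ)/def2-SVP, the gas phase, with a barrier measured from the separated molecules. The optimised saddle point carries a barrier that comes to 5.8 kcal/mol above the separated molecules, in electronic energy at B3LYP-D3(BJ)/def2-SVP in the gas phase. The first single point yields a barrier that comes to 17.7 kcal/mol above the separated molecules, in electronic energy at B3LYP/6-31G(d)//B3LYP-D3(BJ)/def2-SVP in the gas phase. The second returns a barrier that comes to 9.9 kcal/mol above the separated molecules, in electronic energy at M06-2X/6-31G(d)//B3LYP-D3(BJ)/def2-SVP in the gas phase. The third gives a barrier that comes to 4.0 kcal/mol above the separated molecules, in electronic energy at PBE0-D3(BJ)/def2-SVP//B3LYP-D3(BJ)/def2-SVP in the gas phase. The fourth yields a barrier that comes to 7.0 kcal/mol above the separated molecules, in electronic energy at PBE0-D3(BJ)/def2-TZVP//B3LYP-D3(BJ)/def2-SVP in the gas phase. The fifth returns a barrier that comes to 10.7 kcal/mol above the separated molecules, in electronic energy at ωB97X-D/def2-SVP//B3LYP-D3(BJ)/def2-SVP in the gas phase.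

Now the reaction energies, with the levels in the same order. The optimised minima give a reaction energy that comes to -36.1 kcal/mol between the separate, relaxed molecules of the two sides, in electronic energy at B3LYP-D3(BJ)/def2-SVP in the gas phase. The first single point yields a reaction energy that comes to -23.6 kcal/mol between the separate, relaxed molecules of the two sides, in electronic energy at B3LYP/6-31G(d)//B3LYP-D3(BJ)/def2-SVP in the gas phase. The second returns a reaction energy that comes to -42.6 kcal/mol between the separate, relaxed molecules of the two sides, in electronic energy at M06-2X/6-31G(d)//B3LYP-D3(BJ)/def2-SVP in the gas phase. The third gives a reaction energy that comes to -46.9 kcal/mol between the separate, relaxed molecules of the two sides, in electronic energy at PBE0-D3(BJ)/def2-SVP//B3LYP-D3(BJ)/def2-SVP in the gas phase. The fourth yields a reaction energy that comes to -39.7 kcal/mol between the separate, relaxed molecules of the two sides, in electronic energy at PBE0-D3(BJ)/def2-TZVP//B3LYP-D3(BJ)/def2-SVP in the gas phase. The fifth returns a reaction energy that comes to -46.9 kcal/mol between the separate, relaxed molecules of the two sides, in electronic energy at ωB97X-D/def2-SVP//B3LYP-D3(BJ)/def2-SVP in the gas phase.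

What remains is the distance of each barrier from the reference, taken once more level by level. For the first single point, with B3LYP-D3(BJ)/def2-SVP as the reference, B3LYP/6-31G(d)//B3LYP-D3(BJ)/def2-SVP gives a barrier, counted from the separated molecules, that is 11.9 kcal/mol higher, in electronic energy in the gas phase. For the second, with B3LYP-D3(BJ)/def2-SVP as the reference, M06-2X/6-31G(d)//B3LYP-D3(BJ)/def2-SVP gives a barrier, counted from the separated molecules, that is 4.1 kcal/mol higher, in electronic energy in the gas phase. Moving to the third, with B3LYP-D3(BJ)/def2-SVP as the reference, PBE0-D3(BJ)/def2-SVP//B3LYP-D3(BJ)/def2-SVP gives a barrier, counted from the separated molecules, that is 1.8 kcal/mol lower, in electronic energy in the gas phase. For the fourth, with B3LYP-D3(BJ)/def2-SVP as the reference, PBE0-D3(BJ)/def2-TZVP//B3LYP-D3(BJ)/def2-SVP gives a barrier, counted from the separated molecules, that is 1.2 kcal/mol higher, in electronic energy in the gas phase. For the fifth and final single point, with B3LYP-D3(BJ)/def2-SVP as the reference, ωB97X-D/def2-SVP//B3LYP-D3(BJ)/def2-SVP gives a barrier, counted from the separated molecules, that is 4.9 kcal/mol higher, in electronic energy in the gas phase.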